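Look at the bonds in `Fc1ccc([N:4]=[N+:5]=[N-:8])cc1.C/[CH:1]=[CH:2]\[N+](=O)[O-]>>C[C@@H:1]1[N:8]=[N:5][N:4](c2ccc(F)cc2)[C@@H:2]1[N+](=O)[O-]`: N4-C2 and N8-C1 have to form. N4 is the azide nitrogen that carries the fluorophenyl ring, and N8 is the terminal nitrogen at the other end of the azide. C2 is the alkene carbon with the nitro group, and C1 is the alkene carbon with the methyl group. N4-N5 drops to a single bond, and C2-C1 drops to a single bond. The new ring holds five atoms: C1, C2, N4, N5 and N8.

The step drawn here, read from left to right, is a 1,3-dipolar cycloaddition of an azide to an alkene.

What does it cost to get over the top? And when one saddle point can be quoted as several numbers, which of them is the barrier, and how far apart do they lie? I start from the plainest number there is. The setting, unless another is named: electronic energy, ωB97M-V/def2-TZVP//B3LYP-D3(BJ)/def2-SVP, the gas phase, with a barrier measured from the separated molecules. On that footing the saddle point stands at an 18.1 kcal/mol barrier above the separated molecules, in electronic energy at ωB97M-V/def2-TZVP//B3LYP-D3(BJ)/def2-SVP in the gas phase.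

Starting from that bare electronic energy, I go through the other kinds in turn. Zero-point energy is the vibrational energy a molecule keeps even at absolute zero. Put that in and the top of the pass stands at a 19.2 kcal/mol barrier above the separated molecules, in electronic energy with zero-point energy at ωB97M-V/def2-TZVP//B3LYP-D3(BJ)/def2-SVP in the gas phase. The next entry on my page is an 18.6 kcal/mol barrier above the separated molecules, in enthalpy at ωB97M-V/def2-TZVP//B3LYP-D3(BJ)/def2-SVP in the gas phase. Moving on to free energy, the same saddle point comes out at a 32.8 kcal/mol barrier above the separated molecules, in free energy (harmonic, 1 atm) at ωB97M-V/def2-TZVP//B3LYP-D3(BJ)/def2-SVP in the gas phase. Swapping the treatment of the low modes gives a 33.4 kcal/mol barrier above the separated molecules, in free energy (low modes after Grimme, 1 atm) at ωB97M-V/def2-TZVP//B3LYP-D3(BJ)/def2-SVP in the gas phase. The standard state is the last switch, and it brings a 30.9 kcal/mol barrier above the separated molecules, in free energy (harmonic, 1 M) at ωB97M-V/def2-TZVP//B3LYP-D3(BJ)/def2-SVP in the gas phase. Both switches at once come to a 31.5 kcal/mol barrier above the separated molecules, in free energy (low modes after Grimme, 1 M) at ωB97M-V/def2-TZVP//B3LYP-D3(BJ)/def2-SVP in the gas phase.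

How much hangs on the method? Keeping the structures of the saddle point and of the minima on both sides as B3LYP-D3(BJ)/def2-SVP gave them, the barrier in electronic energy above the separated molecules in the gas phase is 11.7 kcal/mol at B3LYP-D3(BJ)/def2-SVP, 14.7 kcal/mol at M06-2X/6-31G(d), 11.4 kcal/mol at PBE0-D3(BJ)/def2-SVP and 18.1 kcal/mol at ωB97M-V/def2-TZVP. Taking the methods one at a time, set against B3LYP-D3(BJ)/def2-SVP, M06-2X/6-31G(d)//B3LYP-D3(BJ)/def2-SVP raises the barrier, counted from the separated molecules, by 3.0 kcal/mol; both barriers are in electronic energy in the gas phase. In the same way, set against B3LYP-D3(BJ)/def2-SVP, PBE0-D3(BJ)/def2-SVP//B3LYP-D3(BJ)/def2-SVP moves the barrier, counted from the separated molecules, by 0.3 kcal/mol: the two values count as about the same; both barriers are in electronic energy in the gas phase.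

The last thing I want to know is where the step leads. The calculation also finds a -21.8 kcal/mol reaction energy between the minima at the two ends of the path, in electronic energy at B3LYP-D3(BJ)/def2-SVP in the gas phase. The step shows a -28.3 kcal/mol reaction energy between the minima at the two ends of the path, in electronic energy at ωB97M-V/def2-TZVP//B3LYP-D3(BJ)/def2-SVP in the gas phase.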